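`COc1ccc([S@:3](=O)[O:8][C:6](C)(C)[C:4]#[CH:9])cc1>>COc1ccc([S@@:3](=O)([CH:9]=[C:4]=[C:6](C)C)=[O:8])cc1`

`C[C:6](C)([C:4]#[CH:9])[O:8][S@@:3](=O)C(F)(F)F>>C[C:6](C)=[C:4]=[CH:9][S@:3](=O)(C(F)(F)F)=[O:8]`

The two reactions drawn here belong to one class: read from left to right, each is a [2,3] rearrangement of a propargyl sulfinate to an allenyl sulfone.

One change between the two structures: S3 carries a 4-methoxyphenyl group in the 4-methoxyphenyl member and a trifluoromethyl group in the trifluoromethyl member. The rest of the two drawings is identical.

Reactants first. Each is a sulfinate ester. S3 has three neighbours: an oxo oxygen, the changed group and O8. O8 leads on to C6, a carbon with two methyl groups, and C6 carries the alkyne carbon C4. C4 is triply bonded to the terminal carbon C9, which has one hydrogen.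

Bond changes, the same for both members: C9-S3 forms and C6-O8 breaks. The chain S3, O8, C6, C4, C9 holds five atoms, and the new bond joins its two ends. As drawn, O8-S3 goes from single to double, C4-C6 from single to double, and C9-C4 from triple to double.

Position of the changed group: it is bonded directly to S3, an atom that gains a bond. The bond from S3 to the group is drawn unchanged on both sides. In the 4-methoxyphenyl member, the methoxy group stands further off, at the ring position opposite S3.

Products: allenyl sulfones. S3 now has two oxo oxygens, the changed group and C9. The allene runs C9, C4, C6, with one hydrogen on C9 and two methyl groups on C6.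

Each structure is the one optimised at B3LYP-D3(BJ)/def2-SVP, whatever the level of its energy; for either member a barrier is the height above the reactant at its lowest located minimum; all barriers here are electronic energies in the gas phase; two barriers that lie 1.0 kcal/mol or less apart count as too close to call.

At M06-2X/def2-TZVP one finds a barrier of 28.8 kcal/mol for the 4-methoxyphenyl member and of 32.3 kcal/mol for the trifluoromethyl member: the 4-methoxyphenyl member has the lower barrier, by 3.5 kcal/mol.

At ωB97M-V/def2-TZVP the barrier is 26.4 kcal/mol for the 4-methoxyphenyl member and 30.4 kcal/mol for the trifluoromethyl member: the 4-methoxyphenyl member has the lower barrier, by 4.0 kcal/mol.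

The barriers move by -2.4 kcal/mol for the 4-methoxyphenyl member and by -1.9 kcal/mol for the trifluoromethyl member between M06-2X/def2-TZVP and ωB97M-V/def2-TZVP; the trifluoromethyl member's barrier less the 4-methoxyphenyl member's makes a gap of +3.5 kcal/mol before the change and of +4.0 kcal/mol after, a move of 0.5 kcal/mol.

Over 39 counted pairs, made of 33 reactions of this class, the median size of a barrier's move is 2.6 kcal/mol, that of a gap's move 0.2 kcal/mol; 0.8 kcal/mol or less is the move of eight gaps in ten; the order that is called at M06-2X/def2-TZVP, in 16 pairs, stands at ωB97M-V/def2-TZVP in 13, is turned round in none and is too close to call in 3; this pair is one of those counted.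

If a further pair of this class is in question, the gap at M06-2X/def2-TZVP carries over to ωB97M-V/def2-TZVP as it is, within 0.8 kcal/mol in eight cases of ten; a single barrier is another matter: its median move, 2.6 kcal/mol, is at least twice the gap's, 0.2 kcal/mol; these numbers leave aside how near either level comes to the truth.

Worked on this pair: a move of 0.5 kcal/mol, within the allowance of 0.8 kcal/mol; the pair's order holds: the 4-methoxyphenyl member has the lower barrier at M06-2X/def2-TZVP and at ωB97M-V/def2-TZVP.

How often such an estimate holds was counted on some computed cases of the class; for further cases it may hold less often.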